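Notes to self on the ring opening of `O=CC1CC(O)CN1`, labelled `O=CC1C[CH:7](O)[CH2:5][NH:4]1`. Start with what sits where. The reactant is a saturated five-membered ring with one nitrogen in it. N4 is the ring nitrogen and still has its own hydrogen. C5 is the methylene carbon next to N4, and H5 is one of its hydrogens. C7 is the ring neighbour of C5 on the other side and bears the hydroxyl group. The aldehyde group hangs on the ring carbon on the other side of N4, away from the named atoms, and is drawn unchanged in the product. There is no second molecule in the step.

The product is `[H]/[C-:5]=[NH+:4]/C(C=O)C[CH2:7]O`, an open chain. Read off the drawings: C7-C5 breaks, which opens the ring. C5-H5 breaks and C7-H5 forms, so H5 moves from one carbon to its neighbour. C5-N4 rises to a double bond. As drawn, C5 ends with a formal negative charge and one hydrogen, N4 with a formal positive charge. The atoms C5, C7 and H5 make up the three-membered ring of the transition state, and C5-N4 lies outside it.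

What one would expect from the structures alone, as a forecaster argued it blind. The forecaster judged the charge-separated product to be poorly stabilised without a medium around it, while the reactant was thought to be an ordinary ring. It reasoned that the step should therefore cost a great deal of energy, and that the saddle point should lie close to the product. The forecaster pictured a hydrogen shift across a breaking carbon-carbon bond with no acid, base or partner to help, and it expected a very large barrier from that. For the sequence it expected the carbon-carbon bond to stretch at the start, and H5 was then expected to leave C5 before C7 captured it. The forecaster concluded that the path would show two discernible stages through one saddle point.

Now along the path. Conventions, said one time: barriers are counted from the minimum at the reactant end of the path; unless something else is named they are given in electronic energy, in the gas phase, at B3LYP-D3(BJ)/def2-SVP; and by bond order is meant the Wiberg bond order in the IAO basis.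

The place to look is near the top, where H5 sits between its two carbons and the ring bond is stretched: at 49% of the stretch of the path in which the bonds change the electronic energy at B3LYP-D3(BJ)/def2-SVP in the gas phase is 72.4 kcal/mol above the minimum at the reactant end of the path, with C7-H5 at 1.66 Å (bond order 0.16), C5-H5 at 1.14 Å (0.78), C7-C5 at 2.47 Å (0.46). Where is the saddle point itself? The transition state comes at 53% of the stretch of the path in which the bonds change. For the height of the climb the calculation finds a barrier of 73.0 kcal/mol in electronic energy above the minimum at the reactant end of the path at B3LYP-D3(BJ)/def2-SVP in the gas phase. A single-point energy on the same geometry yields a barrier of 82.9 kcal/mol in electronic energy above the minimum at the reactant end of the path at ωB97M-V/def2-TZVP//B3LYP-D3(BJ)/def2-SVP in the gas phase. On the height, the blind forecast of 75.0 kcal/mol for the barrier in electronic energy above the minimum at the reactant end of the path at B3LYP-D3(BJ)/def2-SVP in the gas phase lies 2.0 kcal/mol over the calculated value and counts as a hit. Regarding where the saddle point lies: the blind forecast that the transition state would be late does not hold: judged by how far the bond changes have come, the transition state is early.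

How do the three bonds stand relative to each other at the saddle point? At the transition state, C7-C5 is further along than C7-H5, and at the transition state, C7-C5 is further along than C5-H5. For the two bonds to H5, the blind forecast that C5-H5 would change before C7-H5 along the path stays open: the calculation does not settle it.

Next, look at the product end, where the open chain is in place and the former H5 belongs to C7: at 99% of the stretch of the path in which the bonds change the electronic energy at B3LYP-D3(BJ)/def2-SVP in the gas phase is 56.3 kcal/mol above the minimum at the reactant end of the path, with C7-H5 at 1.11 Å (bond order 0.88), C5-H5 at 2.04 Å (0.06), C7-C5 at 2.85 Å (0.04).

What remains is the overall form of the path. The blind forecast that the path would run in two stages does not hold: the path has a single stage.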